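Notes to self on this step. The forecaster thought of the ring before anything else on seeing the structures. The step as drawn: `Cc1ccc(-c2cc[c:1](-[c:2]3[n:6][o:5][c:9](=O)[o:7]3)s2)cc1>>Cc1ccc(-c2cc[c:1]([N:6]=[C:2]=[O:7])s2)cc1.O=[C:9]=[O:5]`. The step drawn here, read from left to right, is a loss of carbon dioxide from a dioxazolone to an isocyanate (the Lossen type).

Reading the drawing: C2 sits in a five-membered ring with N6, O5, C9 and O7, and C9 also carries an oxygen outside the ring. C1 is a thiophene carbon next to sulfur, and it is joined to C2. The other carbon next to sulfur carries a methylphenyl group. Three bonds break in the drawing: C1-C2, N6-O5 and C9-O7. One bond forms: C1-N6. So C1 moves from C2 over to N6, C9 leaves with O5 and its outer oxygen as carbon dioxide, and N6, C2 and O7 remain as the isocyanate on the thiophene.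

The forecaster reasoned that the loss of carbon dioxide would be the part that happens most readily. It reasoned that N6-O5 and C9-O7 should therefore be well stretched at the transition state. The shift of the thienyl group should trail those two ring cleavages. The forecaster expected C1-C2 to be only modestly stretched at that point. The forecaster expected C1-N6 to stay long, with the new bond only beginning to form. The thiophene ring was thought to be electron rich. The forecaster argued that C1 should be a good migrating carbon because the sulfur lone pair and the extended biaryl system would stabilise positive character there. The forecaster judged that this would lower the barrier against a simple alkyl group. The forecaster concluded that the transition state should sit midway over the four bonds, since the fragmentation would be advanced and the migration would not.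

Now the calculation, one bond at a time, starting at the migrating carbon. The path goes from a C1-C2 distance of 1.44 Å at the reactant end of the path to a C1-C2 distance of 1.49 Å at the transition state. The forecast of 1.55 Å for C1-C2 came out 0.06 Å too long, which counts as a hit.

For the forming bond the path ends on a C1-N6 distance of 1.37 Å at the product end of the path and passes through a C1-N6 distance of 2.10 Å at the transition state. The forecast of 2.20 Å for C1-N6 came out 0.10 Å too long, which counts as a hit.

On the ring, the path goes from an N6-O5 distance of 1.41 Å at the reactant end of the path to an N6-O5 distance of 1.96 Å at the transition state. The other ring bond goes from a C9-O7 distance of 1.38 Å at the reactant end of the path to a C9-O7 distance of 2.00 Å at the transition state.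

Next question: how far has each bond come? For this part, bond orders are Wiberg bond orders in the IAO basis and charges are IAO charges, at B3LYP-D3(BJ)/def2-SVP. C1-N6 stands at 18% of its change in bond order at the transition state, and C1-C2 stands at 18% of its change in bond order. On the ring, N6-O5 stands at 66% of its change in bond order, and C9-O7 stands at 72% of its change in bond order. On average the four forming and breaking bonds stand at 44% of their change in bond order. The four bonds show a synchronicity of 0.61 at the transition state. The blind forecast that the transition state would be central holds: this is a central transition state.

What moves at the saddle? The transition state has a single imaginary frequency of 433i cm-1. Of the stretching of the four forming and breaking bonds in the imaginary mode, N6-O5 makes up 42%. On the migrating carbon's side, of the stretching of the four forming and breaking bonds in the imaginary mode, C1-C2 makes up 0%. The path runs in one stage.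

Now the energies. Unless something else is named, barriers are counted from the minimum at the reactant end of the path and given in electronic energy, in the gas phase, at ωB97M-V/def2-TZVP//B3LYP-D3(BJ)/def2-SVP. End to end, the calculation gives a -38.3 kcal/mol reaction energy in electronic energy between the minima at the two ends of the path at ωB97M-V/def2-TZVP//B3LYP-D3(BJ)/def2-SVP in the gas phase. The climb comes out as a 43.5 kcal/mol barrier in electronic energy above the minimum at the reactant end of the path at ωB97M-V/def2-TZVP//B3LYP-D3(BJ)/def2-SVP in the gas phase. The blind forecast of 31.0 kcal/mol for the barrier in electronic energy above the minimum at the reactant end of the path at ωB97M-V/def2-TZVP//B3LYP-D3(BJ)/def2-SVP in the gas phase came out 12.5 kcal/mol too low.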